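`C[C@H:6]1[CH:2]=[CH:8][CH2:1][N:4]=[N:5]1`

What is the barrier to breaking C6-N5 and C1-N4 and making the double bonds C6-C2 and C8-C1 and the triple bond N4-N5 in `C[C@H:6]1[CH:2]=[CH:8][CH2:1][N:4]=[N:5]1>>C/[CH:6]=[CH:2]\[CH:8]=[CH2:1].[N:4]#[N:5]`?

The step drawn here, read from left to right, is a retro-Diels-Alder loss of dinitrogen from a 3,6-dihydropyridazine to a diene.

The reactant `C[C@H:6]1[CH:2]=[CH:8][CH2:1][N:4]=[N:5]1` is a six-membered ring of four carbons and two nitrogens. The ring runs C6, C2, C8, C1, N4, N5 and back to C6, with double bonds between C2 and C8 and between N4 and N5. C6 carries a methyl group and one hydrogen and is the one stereocentre of the molecule. C2 and C8 each carry one hydrogen, C1 is a methylene carbon with two hydrogens, and N4 and N5 carry no hydrogen. Neither nitrogen bears a formal charge. C6-N5 and C1-N4 are the two bonds that break, one on each side of the nitrogen pair. The four other changes lie along the remaining atoms of the ring: C6-C2 rises to a double bond, C8-C1 rises to a double bond, C2-C8 drops to a single bond, and N4-N5 rises to a triple bond. No bond forms between atoms that are unbonded in the reactant, and the ring opens with no new ring in its place. Two products leave the step: `N#N` and the open-chain diene `[CH2:1]=[CH:8]/[CH:2]=[CH:6]\C`. In the diene the stereocentre at C6 is gone, the methyl group and C8 stand cis across the new C6-C2 double bond, and C1 is a terminal methylene.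

Counted from the reactant at its lowest located minimum: electronic energies, gas phase, geometries from B3LYP-D3(BJ)/def2-SVP throughout. Between B3LYP-D3(BJ)/def2-SVP and B3LYP-D3(BJ)/def2-TZVP this step's barrier moves by -1.6 kcal/mol: from 11.9 kcal/mol to 10.3 kcal/mol. In its class, 326 steps computed alike, the same change comes to -1.7 kcal/mol in the median and to between -2.0 kcal/mol and -1.2 kcal/mol in eight of ten: this step lies inside that span. The barrier at B3LYP-D3(BJ)/def2-SVP with the class's median added came within 0.5 kcal/mol of the barrier at B3LYP-D3(BJ)/def2-TZVP in eight of ten or more of these steps: allow for as much on a next step of the class. Tried on this step: 10.2 kcal/mol expected, 10.3 kcal/mol found at B3LYP-D3(BJ)/def2-TZVP: off by 0.1 kcal/mol, inside the allowance.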